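The first thought began from the structures alone: `Fc1cc[c:8]([C:4](=[O:2])[N-:5][Br:3])cc1>>Fc1cc[c:8]([N:5]=[C:4]=[O:2])cc1.[Br-:3]`. The forecaster pictured bromide leaving while the aryl ring moved from C4 to N5. As drawn, from left to right, this step is a Hofmann rearrangement of an N-haloamide anion to an isocyanate and a halide ion. What can be read off the drawing before anything is computed? C8 is the ring carbon joined to C4, and N5 carries the negative charge and the bromine. C8-N5 forms, C8-C4 breaks and N5-Br3 breaks. In the product C4 stands between N5 and O2, and bromide stands apart as an ion.

What could be said from there about the cost and the shape of this change? The forecaster reasoned that the nitrogen lone pair would push bromide off while C8 swung toward N5. It reasoned that an aryl ring should migrate well because its pi system could bond to nitrogen with the bond to the carbonyl carbon still partly intact. The forecaster argued that the polar surroundings should ease the cost of cleaving the nitrogen-bromine bond. The forecaster judged the height of the barrier from these points. The forecaster expected N5-Br3 to be extended because loss of the halide should drive the process. C8-C4 should be stretched but unbroken, with C8 sitting between its old and new partners. The forecaster concluded that the transition state would be central, with bond breaking and bond forming each partly advanced.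

Each of these claims needs a number before it can be trusted, and the geometry is the place to begin. Take the bond to bromine. How long is it at the start, and how long at the saddle point? The reactant has an N5-Br3 distance of 1.94 Å at the reactant end of the path. The optimised transition state has an N5-Br3 distance of 2.56 Å at the transition state, and the forecast of 2.35 Å for N5-Br3 came out 0.21 Å too short.

The same two questions apply to the bond that ties the ring to the carbonyl carbon. Here the reactant has a C8-C4 distance of 1.53 Å at the reactant end of the path, and the saddle point has a C8-C4 distance of 1.60 Å at the transition state. The forecast of 1.85 Å for C8-C4 came out 0.25 Å too long.

That leaves the new bond. How close has the nitrogen come to the ring carbon at this point, and what distance must it reach? The saddle point shows a C8-N5 distance of 1.93 Å, and the path ends with a C8-N5 distance of 1.39 Å at the product end of the path.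

Distances alone do not tell how much of each bond remains. What has to be known is the electronic side of the same structure, and here the charges are IAO charges and the bond orders are of Wiberg's kind, in the IAO basis, at B3LYP-D3(BJ)/ma-def2-SVP (with p functions on hydrogen). The saddle point has a bond order of 0.32 for N5-Br3 at the transition state, with a bond order of 0.68 for C8-C4 and a bond order of 0.35 for C8-N5. And what do the bonds of the central carbon look like at that moment? The same structure carries a bond order of 1.64 for C4-N5 and a bond order of 1.57 for O2-C4.

Where does the charge sit at each end of this stretch of the path? For the departing atom, the reactant has a charge of -0.07 e on Br3 at the reactant end of the path, and the saddle point has a charge of -0.70 e on Br3 at the transition state. For the nitrogen, the reactant has a charge of -0.58 e on N5 at the reactant end of the path, and the saddle point has a charge of -0.36 e on N5 at the transition state. The ring carbon shows a charge of -0.05 e on C8 at the reactant end of the path, and then a charge of 0.02 e on C8 at the transition state. The carbonyl carbon shows a charge of 0.37 e on C4 at the reactant end of the path, and then a charge of 0.43 e on C4 at the transition state.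

How far has each bond come, measured against its whole change? N5-Br3 has covered 66% of the way to its product bond order. C8-N5 has covered 33% of the way to its product bond order, and C8-C4 has covered 29% of the way to its product bond order. What sequence do the bonds keep along the path? Along the path C8-N5 lags behind N5-Br3, and along the path C8-C4 lags behind N5-Br3. On average the three forming and breaking bonds stand at 43% of their change in bond order at the transition state, and the blind forecast that the transition state would be central holds: this is a central transition state.

What remains is the cost, and its terms have to be fixed before any energy means anything: the level is ωB97M-V/def2-TZVP//B3LYP-D3(BJ)/ma-def2-SVP (with p functions on hydrogen) in a conductor-like polarizable continuum model of water and the energies are given in electronic energy, unless something else is named; a barrier is counted from the minimum at the reactant end of the path; the geometries were optimised in that medium too. How far apart do the two ends of the path lie? The calculation assigns the step a reaction energy of -39.5 kcal/mol in electronic energy between the minima at the two ends of the path at ωB97M-V/def2-TZVP//B3LYP-D3(BJ)/ma-def2-SVP (with p functions on hydrogen) in a conductor-like polarizable continuum model of water.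

How much of the barrier depends on the surrounding medium? Going from the gas phase to a conductor-like polarizable continuum model of water at B3LYP-D3(BJ)/ma-def2-SVP (with p functions on hydrogen), both on the geometries optimised in a conductor-like polarizable continuum model of water, in electronic energy, lowers the barrier, counted from the reactant at its lowest located minimum, by 7.0 kcal/mol. The other two media on hand bring their own figures. Going from the gas phase to a conductor-like polarizable continuum model of acetonitrile at B3LYP-D3(BJ)/ma-def2-SVP (with p functions on hydrogen), both on the geometries optimised in a conductor-like polarizable continuum model of water, in electronic energy, lowers the barrier, counted from the reactant at its lowest located minimum, by 6.8 kcal/mol. Going from the gas phase to a conductor-like polarizable continuum model of dichloromethane at B3LYP-D3(BJ)/ma-def2-SVP (with p functions on hydrogen), both on the geometries optimised in a conductor-like polarizable continuum model of water, in electronic energy, lowers the barrier, counted from the reactant at its lowest located minimum, by 5.9 kcal/mol.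

The sceptic's last question is how much the height of the barrier depends on the functional chosen. With the saddle point and the minima on both sides kept as optimised at B3LYP-D3(BJ)/ma-def2-SVP (with p functions on hydrogen), the barrier in electronic energy above the minimum at the reactant end of the path in a conductor-like polarizable continuum model of water comes to 15.4 kcal/mol at B3LYP-D3(BJ)/ma-def2-SVP (with p functions on hydrogen), 14.5 kcal/mol at B3LYP-D3(BJ)/def2-TZVP, 19.5 kcal/mol at M06-2X/def2-TZVP, 17.1 kcal/mol at PBE0-D3(BJ)/def2-TZVP and 19.6 kcal/mol at ωB97M-V/def2-TZVP. The blind forecast of 20.0 kcal/mol for the barrier in electronic energy above the minimum at the reactant end of the path at ωB97M-V/def2-TZVP//B3LYP-D3(BJ)/ma-def2-SVP (with p functions on hydrogen) in a conductor-like polarizable continuum model of water came out 0.4 kcal/mol too high, which counts as a hit.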